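What bonds change in the step `C[N-:2][N+:1]#[C:7]C(F)(F)F.Clc1cccc([C:5]#[N:9])c1>>C[n:2]1[n:1][c:7](C(F)(F)F)[n:9][c:5]1-c1cccc(Cl)c1`, and what barrier does the calculation give for it?

The step drawn here, read from left to right, is a 1,3-dipolar cycloaddition of a nitrile imine to a cyano group.

Two bonds have to be made, C7-N9 and N2-C5, and the drawing shows none that breaks outright. The nitrile imine is `C[N-:2][N+:1]#[C:7]C(F)(F)F`: N2 carries a methyl group and the formal negative charge, a single bond joins it to N1, N1 carries the formal positive charge and is triple-bonded to C7, and C7 carries a trifluoromethyl group. N2 and C7 are the two ends of this chain of three atoms. The other molecule is `[N:9]#[C:5]c1cccc(Cl)c1`: in its cyano group C5 is triple-bonded to the terminal atom N9, and C5 stands on a benzene ring with a chlorine atom meta to that position. At the saddle point the reacting atoms form a ring of five atoms. The product is `C[n:2]1[n:1][c:7](C(F)(F)F)[n:9][c:5]1-c1cccc(Cl)c1`, and it has no formal charges. Neither C7-N1 nor N9-C5 is a triple bond there. Its five-membered ring holds three nitrogen atoms and two carbon atoms: N2 is bonded to N1 and C5, N1 to C7, and N9 to both C7 and C5.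

Barriers are told in electronic energy, at B3LYP-D3(BJ)/def2-SVP; a solvent model enters by single points alone, on the geometries optimised in the gas phase; the zero of every barrier is the separated molecules. In the gas phase this step's barrier is 3.9 kcal/mol; in a conductor-like polarizable continuum model of toluene it is 6.1 kcal/mol: a change of +2.2 kcal/mol. Looking at all 48 counted steps of this class, the barrier shifts by a median of +2.1 kcal/mol, in eight of ten steps by +1.2 kcal/mol to +2.6 kcal/mol; this step, itself counted, lies within that span. As for a further step of this class, to get the barrier in the conductor-like model of toluene, add 2.1 kcal/mol to the one in the gas phase; the margin on that is 0.9 kcal/mol, the span's greatest distance from the median; the margin tells how well the one medium's barrier can stand in for the other's, nothing on the continuum model's accuracy. Carried out on this step, the rule gives 3.9 kcal/mol plus 2.1 kcal/mol, that is 6.0 kcal/mol, and the calculation in the conductor-like model of toluene has 6.1 kcal/mol, a distance of 0.1 kcal/mol, inside the margin; the barrier in the gas phase, left as it is, lies 2.2 kcal/mol from the value computed in the conductor-like model of toluene.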